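Start from the drawing: `c1ccc([C@@H:8]2[CH:6]=[CH:1][S:7]2)nc1>>c1ccc(/[CH:8]=[CH:6]/[CH:1]=[S:7])nc1`. The reactant is a four-membered ring of S7, C1, C6 and C8, and its one double bond is C1-C6. C8 is the saturated ring carbon. It carries a hydrogen and a pyridine ring, attached through the carbon next to the ring nitrogen. C1 and C6 carry one hydrogen each, and S7 has only its two ring bonds.

As drawn, from left to right, this step is a four-electron ring opening of a 2H-thiete.

Across the arrow, S7-C8 breaks and the ring opens. C1-C6 drops to a single bond, S7-C1 rises to a double bond and C6-C8 rises to a double bond. The product is an open chain with a carbon-sulfur double bond at one end and the pyridine ring at the other.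

Open questions for these notes: how stretched is S7-C8 at the saddle point? Do the other ring bonds shift along with it, or does it go alone? Where does charge go as sulfur and C8 part? How high is the climb, and where does the step end?

The optimised structures have an S7-C8 distance of 1.91 Å at the reactant end of the path and an S7-C8 distance of 2.46 Å at the transition state. By bond order is meant the Wiberg bond order in the IAO basis, by charge the IAO charge, at B3LYP-D3(BJ)/def2-SVP. The saddle point has S7-C8 with a bond order of 0.55 at the transition state, and S7-C8 has covered 48% of the way to its product bond order. The same structure has S7-C1 with a bond order of 1.33, C6-C8 with a bond order of 1.23 and C1-C6 with a bond order of 1.63. The transition state is central, and the path has a single stage.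

On the charge question, the calculation has a charge of 0.09 e on S7 at the reactant end of the path and a charge of -0.07 e on S7 at the transition state. At the other end of the breaking bond stand a charge of -0.15 e on C8 at the reactant end of the path and a charge of -0.05 e on C8 at the transition state.

Now the height. Here the level is PBE0-D3(BJ)/def2-SVP//B3LYP-D3(BJ)/def2-SVP in the gas phase, energies are told in electronic energy and a barrier is measured from the minimum at the reactant end of the path, save where something else is named. The calculation gives a barrier of 19.7 kcal/mol above the minimum at the reactant end of the path, in electronic energy at PBE0-D3(BJ)/def2-SVP//B3LYP-D3(BJ)/def2-SVP in the gas phase. And with a continuum medium around the molecule? The barrier, counted from the reactant at its lowest located minimum, falls by 2.5 kcal/mol on the way from the gas phase into the SMD (solvation model based on density) continuum model of acetonitrile, at B3LYP-D3(BJ)/def2-SVP, in electronic energy. The step ends with a -9.7 kcal/mol reaction energy between the minima at the two ends of the path, in electronic energy at PBE0-D3(BJ)/def2-SVP//B3LYP-D3(BJ)/def2-SVP in the gas phase.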